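Start at the reactant end of the path, with the two partners just as they are drawn: `C/[CH:1]=[S+:6]/[O-:2].O=C(c1ccco1)[CH:9]=[CH2:7]>>C[C@@H:1]1[S:6][O:2][CH2:7][C@@H:9]1C(=O)c1ccco1`. On the left stands `C/[CH:1]=[S+:6]/[O-:2]`, a sulfine. C1 carries a methyl group and one hydrogen and is double-bonded to S6, and S6 holds O2, with the plus charge drawn on sulfur and the minus charge on oxygen. Its partner `[CH2:7]=[CH:9]C(=O)c1ccco1` is a vinyl ketone. C7 is the methylene end of the double bond, C9 is the inner carbon, and C9 carries the carbonyl group that leads on to a furan ring.

The step drawn here, read from left to right, is a 1,3-dipolar cycloaddition of a sulfine (a thiocarbonyl oxide) to an alkene.

Now read the drawing from left to right. C1 becomes joined to C9 and O2 becomes joined to C7, so two new bonds form, C1-C9 and O2-C7. C1-S6 drops to a single bond, and so does C9-C7. The product holds a ring of five atoms: going round it, C1, S6, O2, C7 and C9. The methyl group stays on C1, and C9 keeps the carbonyl group with its furan ring. The transition state on this path is endo, with the ketone's carbonyl group s-cis to the reacting C9-C7 double bond, and its reacting atoms form a ring of five.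

For anyone planning with this pair, a few things are open. Where along the path does the transition state lie? How high is the climb to it? Do the two new bonds change together or one after the other? And how far down does the path reach at the product end?

Some housekeeping on the numbers comes next. The level is B3LYP-D3(BJ)/def2-SVP in the gas phase and the energies are given in electronic energy, unless something else is named; a barrier is counted from the complex of the two partners. Bond orders are Wiberg bond orders in the IAO basis.

Take the two gaps that have to close, C1 to C9 and O2 to C7. 2% into the stretch of the path in which the bonds change, the electronic energy at B3LYP-D3(BJ)/def2-SVP in the gas phase stands at 3.0 kcal/mol above the complex of the two partners; C1-C9 is 2.83 Å long (bond order 0.05), O2-C7 is 2.45 Å long (0.10).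

The next place to look is the top of the climb, at the same two pairs of atoms. The transition state comes at 44% of the stretch of the path in which the bonds change. 44% into the stretch of the path in which the bonds change, the electronic energy at B3LYP-D3(BJ)/def2-SVP in the gas phase stands at 10.4 kcal/mol above the complex of the two partners; C1-C9 is 2.42 Å long (bond order 0.27), O2-C7 is 1.92 Å long (0.46). Judged by how far the bond changes have come, the transition state is early.

What does that climb cost? For this saddle point the calculation has a barrier in electronic energy above the complex of the two partners at B3LYP-D3(BJ)/def2-SVP in the gas phase that comes to 10.4 kcal/mol, and beside it stands a barrier in electronic energy above the complex of the two partners at ωB97M-V/def2-TZVP//B3LYP-D3(BJ)/def2-SVP in the gas phase that comes to 18.2 kcal/mol.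

Back to the two new bonds and the way they change along the path. Along the path the bonds change in one stage. Bond by bond, C1-C9 reaches half of its change at 62% of the stretch of the path in which the bonds change, and O2-C7 reaches half of its change at 47% of that stretch.

The last place to look on this stretch is the ring of C1, S6, O2, C7 and C9, again at its two new contacts. 96% into the stretch of the path in which the bonds change, the electronic energy at B3LYP-D3(BJ)/def2-SVP in the gas phase stands at 21.0 kcal/mol below the complex of the two partners; C1-C9 is 1.77 Å long (bond order 0.87), O2-C7 is 1.45 Å long (0.94). The point at 96% of that stretch is not the path's end: its energy stands 12.4 kcal/mol above the minimum at the product end of the path. The step as drawn comes with a reaction energy in electronic energy between the minima at the two ends of the path at B3LYP-D3(BJ)/def2-SVP in the gas phase that comes to -33.4 kcal/mol. A basis as small as def2-SVP describes oxidised sulfur poorly. For steps of this kind the more reliable ωB97M-V/def2-TZVP puts the reaction energy about 4 kcal/mol higher than B3LYP-D3(BJ)/def2-SVP does, which would make it about -29 kcal/mol for this step.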